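`C#C[CH:4](O)[C-:11]=[NH2+:1]>>C#C/[C:4](O)=[CH:11]/[NH2:1]` is the first reaction, and `[H]/N=[C:5](/C)[N@H+:9](O)[O-:7]>>[H]/N=[C:5](/C)[O:7][NH:9]O` is the second reaction. Each is drawn with one molecule on the left of the arrow and one on the right, and the two share no molecule. The labels mark the atoms whose bonds change.

What goes into the first reaction? The reactant `C#C[CH:4](O)[C-:11]=[NH2+:1]` is a chain of four carbons. At one end stands a terminal alkyne, an ethynyl group, and it is bonded to C4. C4 also bears a hydroxyl group, the hydrogen H4 and the carbon C11. C11 is drawn with a negative formal charge and a double bond to N1. N1 carries two hydrogens and a positive formal charge. C11 itself has no hydrogen at the start.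

Which bonds change? H4 leaves C4 and lands on the neighbouring carbon: C4-H4 breaks and C11-H4 forms. The drawn orders of two other bonds change too. C4-C11 rises to a double bond, and N1-C11 drops to a single bond.

What is there at the end that was not there at the start? The product `C#C/[C:4](O)=[CH:11]/[NH2:1]` has a carbon-carbon double bond between C4 and C11. C4 keeps its ethynyl group and its hydroxyl group. C11 now bears the former H4 and an amino group, whose nitrogen is N1. Both formal charges are gone from the drawing.

Which atoms meet at the saddle point? Three of the four named atoms, C4, H4 and C11, form a ring at the transition state. N1 stands outside that ring, joined to C11 by a bond that changes.

How high is the barrier, and in which kind of energy? All barriers here stand at ωB97M-V/def2-TZVP on geometries from B3LYP-D3(BJ)/def2-SVP in the gas phase; each barrier is counted from the minimum at the reactant end of the path. Temperature 298.15 K; zero-point and thermal terms from the frequencies at B3LYP-D3(BJ)/def2-SVP. The barrier of the first reaction, kind by kind, in kcal/mol: 23.9 (electronic energy), 21.2 (with zero-point energy), 21.0 (enthalpy), 21.7 (free energy, harmonic, 1 atm), 21.6 (free energy, low modes after Grimme, 1 M).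

What goes into the second reaction? The reactant `[H]/N=[C:5](/C)[N@H+:9](O)[O-:7]` is built around the carbon C5. C5 bears a methyl group, a double bond to an unlabelled nitrogen that carries one hydrogen, and a single bond to N9. N9 is drawn with a positive formal charge and holds a hydrogen, a hydroxyl group and the oxygen O7. O7 is drawn with a negative formal charge and is attached to N9 alone.

Which bonds change here? C5 moves from the nitrogen to the oxygen beside it: N9-C5 breaks and C5-O7 forms. O7 remains attached to N9 in both drawings. The three named atoms C5, O7 and N9 form a ring of three atoms at the transition state.

What is new at the end? In the product `[H]/N=[C:5](/C)[O:7][NH:9]O` the oxygen O7 stands between C5 and N9, in a chain that runs from carbon through oxygen to nitrogen. N9 keeps its hydrogen and its hydroxyl group, and C5 keeps its methyl group and its double bond to the unlabelled nitrogen. The two formal charges have left the drawing.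

How high does this barrier stand in the same five kinds of energy? For the second reaction, in kcal/mol: 27.9 in electronic energy, 26.7 with zero-point energy, 26.4 as an enthalpy, 27.1 as a free energy (harmonic, 1 atm), 27.0 as a free energy (low modes after Grimme, 1 M).

Where are the two alike and where do they part? In the terms of the calculation, in the first reaction a hydrogen is among the atoms whose bonds form or break, in the second reaction none is; both start from one molecule and end as one. The drawings add several things. Each reactant is drawn with one positive and one negative formal charge, and each product with none. In each, an atom moves from its partner to that partner's neighbour, through a ring of three atoms. The atom that moves is a hydrogen in one case and a carbon with its substituents in the other. One molecule has four carbons, one nitrogen, one oxygen and an alkyne; the other has two carbons, two nitrogens, two oxygens and no alkyne.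

What does zero-point energy do to each barrier? Zero-point energy shifts the first reaction's barrier by -2.7 kcal/mol and the second reaction's by -1.2 kcal/mol; 1.5 kcal/mol lies between the two steps, and the lower one is the first reaction's.

And the step from enthalpy to free energy? Going from enthalpy to free energy (harmonic, 1 atm) moves the first reaction's barrier by +0.7 kcal/mol and the second's by +0.7 kcal/mol: about the same step in both.

Where do the two zero-point steps stand among other computed reactions of their own kind? Among the 2,900 computed reactions from one molecule with a hydrogen among the atoms whose bonds form or break the zero-point step has a median of -3.7 kcal/mol and its first and last tenth at -5.5 kcal/mol and -2.6 kcal/mol: the first reaction's, -2.7 kcal/mol, lies between these two tenths. The second reaction's zero-point step, -1.2 kcal/mol, lies between the first and the last tenth of the 4,051 computed reactions from one molecule with no hydrogen among the atoms whose bonds form or break: median -1.8 kcal/mol, first and last tenth -3.3 kcal/mol and -0.8 kcal/mol.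

What does the change of standard state do? Moving the standard state from 1 atm to 1 M leaves both free-energy barriers as they are: in each reaction one species goes in and one saddle point comes out.

Which barrier stands above the other, and by what gap? The second reaction's barrier is the higher in both: by 4.0 kcal/mol in electronic energy and by 5.4 kcal/mol in free energy (low modes after Grimme, 1 M), a gap wider by 1.4 kcal/mol.

How common is this order of the zero-point steps? As in 81 of 100 pairs of this kind, the reaction with a hydrogen among the atoms whose bonds form or break has the lower zero-point step.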